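`c1coc([C:1]([O:9][CH2:5][CH:6]=[CH2:7])=[S:3])c1>>c1coc([C:1](=[O:9])[S:3][CH2:7][CH:6]=[CH2:5])c1`

`CC(C)[C:1]([O:9][CH2:5][CH:6]=[CH2:7])=[S:3]>>CC(C)[C:1](=[O:9])[S:3][CH2:7][CH:6]=[CH2:5]`

The two reactions shown share their class: either one, taken from left to right as drawn, is a [3,3] rearrangement of an O-allylic thiono compound to the S-allylic thiolo compound, drawn as one step.

The 2-furyl member and the isopropyl member share one labelled chain of atoms, S3, C1, O9, C5, C6 and C7, and the same bonds along it change in both reactions. On the left-hand side of each reaction, C1 is a thiocarbonyl carbon bonded to S3 and O9; O9 carries the allyl chain through C5, and C7 is the free methylene end. On the right-hand side, C1 is a carbonyl carbon; S3 carries the allyl chain through C7, and C5 is the free methylene end. The S3-C7 bond is new, and the O9-C5 bond is lost. C1-O9 rises to a double bond, and S3-C1 drops to a single bond. C5-C6 rises to a double bond, and C6-C7 drops to a single bond. The one group that is changed is the group on C1. In the 2-furyl member it is a five-membered ring bonded to C1 through the ring carbon next to the ring oxygen. In the isopropyl member it is bonded to C1 through the carbon that bears its two methyl groups. On each side that group sits directly on C1, itself an atom whose bonds change.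

In the solvent model no structure is relaxed again: reactants and products stand as optimised in the gas phase; the four reaction energies are electronic energies, computed at B3LYP-D3(BJ)/def2-SVP; lower means more negative or less positive, and a lower member is named only where the two differ by more than 1.0 kcal/mol; both reaction energies are defined alike: the difference between the reactant and the product, each at its lowest located minimum, with the left-hand side subtracted. The 2-furyl member's reaction energy in the gas phase amounts to -10.2 kcal/mol, the isopropyl member's to -12.3 kcal/mol; the two differ by 2.1 kcal/mol, with the isopropyl member the lower. In a conductor-like polarizable continuum model of toluene the reaction energy of the 2-furyl member is -10.4 kcal/mol and that of the isopropyl member -12.3 kcal/mol, so that the isopropyl member lies 1.9 kcal/mol lower. The difference, the isopropyl member's reaction energy less the 2-furyl member's, is what a formal exchange would cost or give: the isopropyl member's reaction forwards together with the 2-furyl member's backwards. Putting the conductor-like model of toluene in place of the gas phase shifts the 2-furyl member's reaction energy by -0.2 kcal/mol and the isopropyl member's by 0.0 kcal/mol; the difference reads -2.1 kcal/mol in the gas phase and -1.9 kcal/mol in the conductor-like model of toluene and so changes by 0.2 kcal/mol. The count for this class covers 143 pairs built from 121 reactions: the median shift of a reaction energy is 0.2 kcal/mol in size, the median change of a difference 0.2 kcal/mol; eight in ten differences change by 0.3 kcal/mol or less; of 64 pairs with a lower member in the gas phase, that member is still the lower in the conductor-like model of toluene in 57, the other one in none, and the call is too close in 7; this pair is part of that count. In the case of one more pair from this class, estimate the difference in the conductor-like model of toluene by the one in the gas phase; eight times out of ten the two lie within 0.3 kcal/mol; the ranking is kept in 57 of 64 ranked pairs; here the difference is no steadier than a single reaction energy, whose median shift is 0.2 kcal/mol against 0.2 kcal/mol; the accuracy of the continuum model is not what these counts test. Held against that rule, this pair's difference changes by 0.2 kcal/mol, within the rule's 0.3 kcal/mol; in the gas phase as in the conductor-like model of toluene, the lower reaction energy belongs to the isopropyl member.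

How often such an estimate holds was counted on some computed cases of the class; for further cases it may hold less often.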